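Two bonds have to be made in `O=[C:6]=[CH:7]Cl.COC(OC)[CH:5]=[O:4]>>COC(OC)[C@H:5]1[C@H:7](Cl)[C:6](=O)[O:4]1`: C7-C5 and C6-O4. Nothing is severed outright, yet two double bonds of the reactants end as single bonds: C7-C6 drops to a single bond, and C5-O4 drops to a single bond. Take the two reactants one at a time. In `O=[C:6]=[CH:7]Cl` the carbon C6 stands between two double bonds, one to its own oxygen and one to C7, and C7 carries the chlorine and one hydrogen. The oxygen on C6 takes no part in the bond changes as drawn: that carbon-oxygen double bond is still there in the product, as the carbonyl group of the ring. In `COC([CH:5]=[O:4])OC` the aldehyde carbon C5 bears one hydrogen and a carbon with two methoxy groups, and O4 is bonded to C5 and to nothing else. That acetal carbon and its two methoxy groups change none of their bonds. Now count what each labelled atom has to end up with. C5 keeps its hydrogen and its link to the acetal carbon, holds O4 by a single bond and takes C7 as a new neighbour. C7 keeps chlorine and hydrogen, holds C6 by a single bond and takes C5. C6 keeps its carbonyl oxygen and takes O4 as a new neighbour. O4 ends with two single bonds, one to C5 and one to C6. Follow the atoms round and the product is a closed ring of four atoms, O4, C5, C7 and C6: the lactone `COC(OC)[C@@H:5]1[O:4][C:6](=O)[C@H:7]1Cl`, with the acetal carbon on C5, chlorine on C7 and a defined configuration drawn at each of these two ring carbons. All four changes belong to the same step: one saddle point stands between the complex of the two reactants and this lactone. How high is that saddle point?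

No structure was relaxed in a solvent: each number there rests on single points at the gas-phase geometries and is set against the gas phase; energies are electronic, at B3LYP-D3(BJ)/def2-SVP, the barrier counted from the complex of the two partners; 0.5 kcal/mol or less counts as about the same. The calculation gives this step a barrier of 19.4 kcal/mol in the gas phase. Acetonitrile lowers the barrier by 0.4 kcal/mol in the conductor-like model and lowers it by 1.4 kcal/mol in SMD: the first counts as about the same as in the gas phase. Toluene lowers the barrier by 0.2 kcal/mol in the conductor-like model and lowers it by 1.0 kcal/mol in SMD: the first counts as about the same as in the gas phase. In the conductor-like model the barrier comes out about the same in acetonitrile and in toluene: 0.2 kcal/mol apart. Charges are IAO charges. The labelled atoms are, as drawn, the aldehyde carbon C5, its oxygen O4, the carbon C6 that bears the carbonyl oxygen and the chlorine-bearing carbon C7; C7-C5 and C6-O4 form, C7-C6 drops to a single bond and C5-O4 drops to a single bond. Signs aside, the labelled atoms bear about as much charge at the transition state as at the reactant end of the path. Take 100 steps computed alike whose labelled atoms bear about as much charge, signs aside, at the transition state: acetonitrile in the conductor-like model lowers the barrier in 51 of them, leaves it about the same in 33 and raises it in 16; this step is among the 33 with about the same barrier; in SMD acetonitrile lowers this step's barrier.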